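`Fc1c(F)c(F)c([N:2]=[N+:6]=[N-:9])c(F)c1F.CO[C:8](C)=[CH2:3]`

Two bonds have to be made, N2-C3 and N9-C8, and no atom is lost on the way. Drawn in full, the step is `Fc1c(F)c(F)c([N:2]=[N+:6]=[N-:9])c(F)c1F.CO[C:8](C)=[CH2:3]>>CO[C@:8]1(C)[N:9]=[N:6][N:2](c2c(F)c(F)c(F)c(F)c2F)[CH2:3]1`. The step drawn here, read from left to right, is a 1,3-dipolar cycloaddition of an azide to an alkene.

Read the left side atom by atom. The three nitrogen atoms form a chain: N2 carries a benzene ring with five fluorine atoms on it, N6 stands in the middle with a formal positive charge, and N9 at the other end bears a formal negative charge. The second molecule has one carbon-carbon double bond, C3-C8. C3 is a bare methylene end, and C8 carries a methyl group and a methoxy group.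

The two new bonds join the ends of the nitrogen chain to the two ends of C3-C8. On the right side, N2, N6, N9, C8 and C3 make up a ring of five atoms. C3-C8 drops to a single bond, and so does N2-N6. N9 and N6 are joined by a double bond in the ring as drawn, and the formal charges on N6 and N9 are gone. C8 has become a stereocentre with its methyl and methoxy groups still on it, and N2 keeps the fluorinated ring.

Throughout, energies are given in electronic energy at B3LYP-D3(BJ)/def2-SVP in the gas phase and a barrier is counted from the complex of the two partners, unless something else is named. For the bonds, the bond orders are of Wiberg's kind, in the IAO basis. The pairs to look at are N2 with C3 and N9 with C8. 5% into the stretch of the path in which the bonds change, the electronic energy at B3LYP-D3(BJ)/def2-SVP in the gas phase stands at 19.4 kcal/mol above the complex of the two partners; N2-C3 is 2.46 Å long (bond order 0.06), N9-C8 is 2.57 Å long (0.06).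

Where on the path does the transition state lie? The transition state comes at 43% of the stretch of the path in which the bonds change.

How high is the climb to it? Computed, the climb comes out as a barrier of 28.2 kcal/mol at B3LYP-D3(BJ)/def2-SVP in the gas phase, in electronic energy, above the complex of the two partners. Beside it stands a barrier of 32.1 kcal/mol at ωB97M-V/def2-TZVP//B3LYP-D3(BJ)/def2-SVP in the gas phase, in electronic energy, above the complex of the two partners.

And how far have the two forming bonds come at that point, early or late? At the transition state the two forming bonds stand, on average, at 36% of their change in bond order; under 40% counts as early and over 60% as late, so it is early; the per cent of the stretch measures something else, the place on the way. The path runs in one stage.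

Now back to N2-C3 and N9-C8, the two new bonds of the ring. 100% into the stretch of the path in which the bonds change, the electronic energy at B3LYP-D3(BJ)/def2-SVP in the gas phase stands at 3.6 kcal/mol below the complex of the two partners; N2-C3 is 1.54 Å long (bond order 0.93), N9-C8 is 1.58 Å long (0.88). At 100% of that stretch the path is not yet at its end: the energy there lies 9.9 kcal/mol above the minimum at the product end of the path. Overall the calculation gives a reaction energy of -13.5 kcal/mol at B3LYP-D3(BJ)/def2-SVP in the gas phase, in electronic energy, between the minima at the two ends of the path.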